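How high is the barrier of the step `c1coc(S[C:9]([O:5][CH2:1][CH:2]=[CH2:7])=[S:6])n1>>c1coc(S[C:9](=[O:5])[S:6][CH2:7][CH:2]=[CH2:1])n1` at each of several levels of theory?

The ring in which the bonds change has six reacting atoms at the saddle point, O5, C1, C2, C7, S6 and C9, and its shape there is a boat. Reading the reactant from left to right, C9 carries O5 by a single bond and S6 by a double bond. O5 holds the three-carbon chain C1, C2, C7, whose double bond joins C2 and C7. The far end of that chain, C7, can reach S6 across the ring. S6-C7 forms and O5-C1 breaks. C9-O5 rises to a double bond and S6-C9 drops to a single bond. In the chain, C1-C2 rises to a double bond and C2-C7 drops to a single bond. The sulfur-linked five-membered ring on C9 stays as drawn. The step drawn here, read from left to right, is a concerted [3,3] rearrangement of an O-allylic thiono compound to the S-allylic thiolo compound.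

The saddle point and the minima on both sides were optimised at B3LYP-D3(BJ)/def2-SVP in the gas phase, and every other level is a single-point energy on those structures. What barrier does each level give on them? What reaction energy goes with it? How far does each barrier stand from the one at the geometry's own level?

For the energies, barriers are counted from the reactant at its lowest located minimum; unless something else is named they are given in electronic energy, in the gas phase, at B3LYP-D3(BJ)/def2-SVP. The geometry's own level is the reference, and there the step has a 22.9 kcal/mol barrier in electronic energy above the reactant at its lowest located minimum at B3LYP-D3(BJ)/def2-SVP in the gas phase. Taking the levels one functional after another, the same functional on its other basis set gives the step a 21.3 kcal/mol barrier in electronic energy above the reactant at its lowest located minimum at B3LYP-D3(BJ)/6-31G(d)//B3LYP-D3(BJ)/def2-SVP in the gas phase. The next functional brings a 29.3 kcal/mol barrier in electronic energy above the reactant at its lowest located minimum at M06-2X/6-31G(d)//B3LYP-D3(BJ)/def2-SVP in the gas phase. On its other basis set, the step carries a 29.9 kcal/mol barrier in electronic energy above the reactant at its lowest located minimum at M06-2X/def2-TZVP//B3LYP-D3(BJ)/def2-SVP in the gas phase. Two further functionals remain. One of them gives the step a 26.1 kcal/mol barrier in electronic energy above the reactant at its lowest located minimum at PBE0-D3(BJ)/def2-TZVP//B3LYP-D3(BJ)/def2-SVP in the gas phase. The remaining one gives it a 28.9 kcal/mol barrier in electronic energy above the reactant at its lowest located minimum at ωB97X-D/def2-TZVP//B3LYP-D3(BJ)/def2-SVP in the gas phase.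

Now the reaction energies, in the same order of levels. The geometry's own level yields a reaction energy in electronic energy between the reactant and the product, each at its lowest located minimum at B3LYP-D3(BJ)/def2-SVP in the gas phase that comes to -12.5 kcal/mol. Its functional on the other basis set yields a reaction energy in electronic energy between the reactant and the product, each at its lowest located minimum at B3LYP-D3(BJ)/6-31G(d)//B3LYP-D3(BJ)/def2-SVP in the gas phase that comes to -12.3 kcal/mol. The next pair of levels opens with a reaction energy in electronic energy between the reactant and the product, each at its lowest located minimum at M06-2X/6-31G(d)//B3LYP-D3(BJ)/def2-SVP in the gas phase that comes to -10.7 kcal/mol. That pair closes with a reaction energy in electronic energy between the reactant and the product, each at its lowest located minimum at M06-2X/def2-TZVP//B3LYP-D3(BJ)/def2-SVP in the gas phase that comes to -12.4 kcal/mol. For the two further functionals, the calculation has a reaction energy in electronic energy between the reactant and the product, each at its lowest located minimum at PBE0-D3(BJ)/def2-TZVP//B3LYP-D3(BJ)/def2-SVP in the gas phase that comes to -14.7 kcal/mol. The remaining one has a reaction energy in electronic energy between the reactant and the product, each at its lowest located minimum at ωB97X-D/def2-TZVP//B3LYP-D3(BJ)/def2-SVP in the gas phase that comes to -14.3 kcal/mol.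

That leaves the shifts of the barrier against the geometry's own level. From B3LYP-D3(BJ)/def2-SVP to B3LYP-D3(BJ)/6-31G(d)//B3LYP-D3(BJ)/def2-SVP the barrier, counted from the reactant at its lowest located minimum, falls by 1.6 kcal/mol; both barriers are in electronic energy in the gas phase. For the next functional there are two shifts, one for each basis set. From B3LYP-D3(BJ)/def2-SVP to M06-2X/6-31G(d)//B3LYP-D3(BJ)/def2-SVP the barrier, counted from the reactant at its lowest located minimum, rises by 6.4 kcal/mol; both barriers are in electronic energy in the gas phase. With the other basis set, from B3LYP-D3(BJ)/def2-SVP to M06-2X/def2-TZVP//B3LYP-D3(BJ)/def2-SVP the barrier, counted from the reactant at its lowest located minimum, rises by 7.0 kcal/mol; both barriers are in electronic energy in the gas phase. The two further functionals close the line. From B3LYP-D3(BJ)/def2-SVP to PBE0-D3(BJ)/def2-TZVP//B3LYP-D3(BJ)/def2-SVP the barrier, counted from the reactant at its lowest located minimum, rises by 3.2 kcal/mol; both barriers are in electronic energy in the gas phase. Finally, from B3LYP-D3(BJ)/def2-SVP to ωB97X-D/def2-TZVP//B3LYP-D3(BJ)/def2-SVP the barrier, counted from the reactant at its lowest located minimum, rises by 6.0 kcal/mol; both barriers are in electronic energy in the gas phase.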